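Let us start with what sits on the reacting atoms, taking the cyclopropyl member as our drawing: `[CH2:5]=[NH+:1][CH2-:3].C[C:6](C)=[CH:9]C1CC1>>C[C:6]1(C)[CH2:5][NH:1][CH2:3][C@@H:9]1C1CC1`. The dipole `[CH2:5]=[NH+:1][CH2-:3]` has three atoms in a row. C3 bears the formal negative charge, N1 bears the formal positive charge, and C5 is double-bonded to N1. Both C3 and C5 are plain methylene ends. On the alkene `C[C:6](C)=[CH:9]C1CC1`, C6 carries two methyl groups, while C9 carries one hydrogen and the cyclopropyl ring.

Two bonds form, C5-C6 and C3-C9, and they close a ring of five atoms, which gives `C[C:6]1(C)[CH2:5][NH:1][CH2:3][C@@H:9]1C1CC1`. In the same step C5-N1 drops to a single bond, and C6-C9 drops to a single bond.

The dipole and the two methyl groups stay the same in all four members. What varies is the group on C9, directly on a reacting atom. We can sort the partners by the atom bound to C9. In `CC(C)=CC1CC1` and `CC(C)=CC1CCC1` it is a ring carbon, of a three-membered ring and a four-membered ring. In `CC(C)=CC(=O)N(C)C` it is the carbonyl carbon of the dimethylcarbamoyl group. In `CC(C)=COC(C)C` it is the oxygen of the isopropoxy group.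

Before any number, what might one expect from these drawings? The forecaster reasoned that the dipole would be electron-rich, with a high-lying occupied orbital. It expected the barrier to fall on an electron-poor alkene and to rise on an electron-rich one. The amide carbonyl should withdraw density from the double bond and should accept negative character, which the forecaster mistakenly tied to C3 bonding to C9 rather than to C5 bonding to the β carbon, C6. The forecaster concluded that the dimethylcarbamoyl member would have the lowest barrier. The cyclopropyl ring should come next, since its bent bonds might conjugate with the double bond. Cyclobutyl should offer less of that help and should be slightly larger, so the forecaster placed it a little above cyclopropyl. The oxygen lone pair should push density into the double bond, and the forecaster judged that this mismatch would cost the most and give the isopropoxy member the highest barrier.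

Now we need energies. Unless something else is named, an energy here is an electronic energy at ωB97M-V/def2-TZVP on geometries from B3LYP-D3(BJ)/def2-SVP in the gas phase and a barrier is counted from the separated molecules. Turning to the four members, the blind forecast that the barriers would rise in the order the dimethylcarbamoyl member, the cyclopropyl member, the cyclobutyl member and the isopropoxy member does not hold: in rising order of the barrier in electronic energy above the separated molecules at ωB97M-V/def2-TZVP//B3LYP-D3(BJ)/def2-SVP in the gas phase: the dimethylcarbamoyl member, -5.2 kcal/mol; the cyclobutyl member, 3.1 kcal/mol; the cyclopropyl member, 4.6 kcal/mol, and the isopropoxy member, 4.7 kcal/mol, about the same. Across the series we have a range of 9.9 kcal/mol between the lowest and the highest value of the barrier in electronic energy above the separated molecules at ωB97M-V/def2-TZVP//B3LYP-D3(BJ)/def2-SVP in the gas phase in the series. The same barriers from the geometry calculations show a range of 11.4 kcal/mol between the lowest and the highest value of the barrier in electronic energy above the separated molecules at B3LYP-D3(BJ)/def2-SVP in the gas phase in the series.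

What else varies from member to member? Let us take one quantity at a time, beginning with the reaction energies. In rising order of the reaction energy in electronic energy between the separate, relaxed molecules of the two sides at ωB97M-V/def2-TZVP//B3LYP-D3(BJ)/def2-SVP in the gas phase: the dimethylcarbamoyl member, -72.0 kcal/mol, and the cyclobutyl member, -71.5 kcal/mol, and the cyclopropyl member, -71.0 kcal/mol, about the same; the isopropoxy member, -69.6 kcal/mol.

Next we go to the saddle point itself. Bond orders are Wiberg bond orders in the IAO basis, at B3LYP-D3(BJ)/def2-SVP. The transition state is early in all four members. The two forming bonds have made 21% of their change in bond order on average at the transition state of the dimethylcarbamoyl member, and the two forming bonds have made 28% of their change in bond order on average at the transition state of the isopropoxy member. The two forming bonds have made 25% of their change in bond order on average at the transition state of the cyclobutyl member, and the two forming bonds have made 25% of their change in bond order on average at the transition state of the cyclopropyl member.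

What do the distances look like on the board? In rising order of the length of C5-C6 at the transition state: the dimethylcarbamoyl member, 2.39 Å, and the isopropoxy member, 2.41 Å, about the same; the cyclobutyl member, 2.48 Å, and the cyclopropyl member, 2.48 Å, about the same.

Does the barrier go along with the C5-C6 distance?

Among the four members, in two of the three pairs that differ in both, the lower barrier in electronic energy above the separated molecules at ωB97M-V/def2-TZVP//B3LYP-D3(BJ)/def2-SVP in the gas phase goes with the shorter C5-C6 distance at the transition state, in the other one with the longer: the two do not go one way together; in two further pairs the barrier differs though that distance does not.

Now we look at the other forming bond. In rising order of the length of C3-C9 at the transition state: the isopropoxy member, 2.46 Å, and the cyclopropyl member, 2.47 Å, and the cyclobutyl member, 2.48 Å, about the same; the dimethylcarbamoyl member, 2.70 Å. Inside a single member, C3-C9 at the transition state of the dimethylcarbamoyl member, 2.70 Å, is longer than C5-C6, 2.39 Å, and C3-C9 at the transition state of the isopropoxy member, 2.46 Å, is longer than C5-C6, 2.41 Å.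

How evenly do the two bonds change in each member? In rising order of the synchronicity at the transition state: the dimethylcarbamoyl member, 0.72; the cyclobutyl member, 1.00, and the cyclopropyl member, 1.00, and the isopropoxy member, 1.00, about the same. Member by member, at the transition state of the isopropoxy member, C5-C6 and C3-C9 are about equally far along. Then at the transition state of the cyclobutyl member, C3-C9 and C5-C6 are about equally far along, and at the transition state of the cyclopropyl member, C3-C9 and C5-C6 are about equally far along.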